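`CC(C)CC(C)(C)[c:1]1[n:7][s:4][c:5](=O)[o:8]1`

We start with what is drawn on the board. C1 carries a tertiary alkyl group, whose attached carbon bears two methyl groups and a branched chain, and C1 is joined to N7 and O8. The neighbour of O8 is C5, which holds the exocyclic carbonyl oxygen and is joined to S4; S4 in turn is bonded to N7. The reaction as drawn is `CC(C)CC(C)(C)[c:1]1[n:7][s:4][c:5](=O)[o:8]1>>CC(C)CC(C)(C)[C:1]#[N+:7][S-:4].O=[C:5]=[O:8]`. The step drawn here, read from left to right, is a loss of carbon dioxide from a 1,3,4-oxathiazol-2-one to a nitrile sulfide. The ring has five members. Across the arrow C1-O8 and S4-C5 break, C5 leaves with its two oxygens, and C1, N7 and S4 stay as a chain with a positive formal charge on N7 and a negative one on S4.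

What might we reason from these structures alone? The forecaster reasoned that S4-C5 was a long, soft bond, weak and easily stretched. It reasoned that sulfur could accommodate the negative charge that it would carry in the product. The forecaster judged C1-O8 to be the shorter and stronger bond, and it thought that its cleavage would demand the triple bond between C1 and N7. S4-C5 should therefore stretch well ahead of C1-O8 at the transition state. The transition state should sit roughly midway between reactant and products in geometry. The path should run in a single stage with no intermediate. The forecaster assumed that the alkyl group on C1 would be a spectator, and it judged that the barrier should lie close to that of the parent ring.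

Let us now walk the path. The level is B3LYP-D3(BJ)/def2-SVP in the gas phase and the energies are given in electronic energy, unless something else is named; a barrier is counted from the minimum at the reactant end of the path. The bond orders are of Wiberg's kind, in the IAO basis. Put C1-O8 and S4-C5 on the board: at 2% of the stretch of the path in which the bonds change the electronic energy at B3LYP-D3(BJ)/def2-SVP in the gas phase is 5.4 kcal/mol above the minimum at the reactant end of the path, with C1-O8 at 1.46 Å (bond order 0.95), S4-C5 at 1.84 Å (0.98).

Where does the transition state lie? The transition state comes at 47% of the stretch of the path in which the bonds change. The blind forecast that the transition state would be central does not hold: judged by how far the bond changes have come at the transition state, 62% on average (under 40% early, over 60% late), the transition state is late; the per cent of the stretch says where it lies on the way, which is another measure.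

How high is that saddle point? For the climb we have a 38.1 kcal/mol barrier in electronic energy above the minimum at the reactant end of the path at ωB97M-V/def2-TZVP//B3LYP-D3(BJ)/def2-SVP in the gas phase. Next to it we write a 31.9 kcal/mol barrier in electronic energy above the minimum at the reactant end of the path at B3LYP-D3(BJ)/def2-SVP in the gas phase. The blind forecast of 31.0 kcal/mol for the barrier in electronic energy above the minimum at the reactant end of the path at B3LYP-D3(BJ)/def2-SVP in the gas phase lies 0.9 kcal/mol under the calculated value and counts as a hit.

Do C1-O8 and S4-C5 change together or one after the other? The blind forecast that S4-C5 would change before C1-O8 along the path does not hold: along the path C1-O8 changes before S4-C5. Bond by bond, C1-O8 reaches half of its change at 30% of the stretch of the path in which the bonds change, and S4-C5 reaches half of its change at 49% of that stretch.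

Now the profile as a whole: the blind forecast that the path would run in one stage holds: the path runs in one stage.

Back on the board go C1-O8 and S4-C5: at 75% of the stretch of the path in which the bonds change the electronic energy at B3LYP-D3(BJ)/def2-SVP in the gas phase is 25.7 kcal/mol above the minimum at the reactant end of the path, with C1-O8 at 2.35 Å (bond order 0.06), S4-C5 at 2.45 Å (0.26). The point at 75% of that stretch is not the path's end: its energy stands 16.2 kcal/mol above the minimum at the product end of the path. The calculation gives a reaction energy of 9.5 kcal/mol in electronic energy between the minima at the two ends of the path at B3LYP-D3(BJ)/def2-SVP in the gas phase.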